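`[Pd+:2]<-1<-2(<-[P:1](C(C)C)(CC[P:4]2(C(C)C)C(C)C)C(C)C)(<-[CH2:5]=[CH2:6]1)[c:3]1ccc(cc1O)-c1c(-c2ccncc2)nc(-c2ccco2)[nH]1`

The organic partner is a phenol ring that carries an imidazole, itself bearing a pyridine ring and a furan ring, and this aryl group sits on palladium Pd2 through C3, the ring carbon bonded to the carbon that bears the hydroxyl group. `[Pd+:2]<-1<-2(<-[P:1](C(C)C)(CC[P:4]2(C(C)C)C(C)C)C(C)C)(<-[CH2:5]=[CH2:6]1)[c:3]1ccc(cc1O)-c1c(-c2ccncc2)nc(-c2ccco2)[nH]1>>[Pd+:2]<-1<-2<-3(<-[P:1](CC[P:4]3(C(C)C)C(C)C)(C(C)C)C(C)C)[CH2:5][CH2:6][c:3]32c(cc(c[cH]31)-c1c(-c2ccncc2)nc(-c2occc2)[nH]1)O`. In kind, the step is an insertion of an alkene into a bond between cationic palladium and an aryl carbon. The ligands of Pd2 at the start include bis(diisopropylphosphino)ethane, whose phosphorus atoms P1 and P4 each carry isopropyl groups, and an ethene unit sits on the metal through C5 and C6. The neural network potential OrbMol v2 produced the energies and geometries. In the drawing C3-C6 forms while Pd2-C6 breaks, Pd2-C3 loosens and C5-C6 drops to a single bond. In the end drawing, C5 carries the metal as an alkyl carbon.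

The drawing leaves several matters open. How are the groups arranged around Pd2? At the start C3 stands across Pd2 from P1, at the end C5 from P4, and no rearranged form was examined. How does the alkene lie at the start? At the start the alkene already lies in the plane of the other ligands, and the cost of turning it from an upright form is not counted. Where does the aryl ring finish? The ring that moved stays on Pd2 at the end, side-on through C3 and its neighbour.

How far has the carbon-carbon contact travelled by the saddle point? C3-C6 runs from 2.70 Å before the step to 2.03 Å at the saddle and to 1.52 Å after the step. What do the metal-carbon bonds of the moving atoms do meanwhile? Pd2-C3 is 2.08 Å before the step and 2.14 Å in the transition structure, and Pd2-C6 passes from 2.33 Å through 2.32 Å at the transition state to 2.71 Å. What becomes of the alkene unit? C5-C6 comes to 1.43 Å at the transition state, against 1.36 Å before the step and 1.53 Å after the step, and Pd2-C5 is 2.11 Å at the saddle and 2.06 Å after the step. How do the phosphorus atoms respond? At the transition state Pd2-P1 is 2.28 Å; it is 2.36 Å before the step and 2.23 Å after the step. At the transition state Pd2-P4 stands at 2.31 Å; it is 2.27 Å before the step and 2.40 Å after the step.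

OrbMol v2 imitates ωB97M-V/def2-TZVPD; a small network trained at this level on similar steps corrected the electronic energies. The system bears one positive charge overall, and no counterion was included. The zero is the starting minimum, with gas-phase electronic energy. The energy profile carries a 9.4 kcal/mol barrier. A single initial conformer stands behind the barrier. The second minimum sits 16.1 kcal/mol below the first, and the profile gives 25.5 kcal/mol for the reverse step. The remaining steps of the cycle were not computed.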